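Read from the drawn structures, `C[N-:2][N+:5]#[C:8]C(F)(F)F` carries a methyl group on the anionic nitrogen N2, a cationic central nitrogen N5, and a trifluoromethyl group on the terminal carbon C8. Its partner `[CH:1]#[C:9]SC` is an alkyne whose carbon C9 bears a methylsulfanyl group, while C1 holds only hydrogen. The product `CS[c:9]1[cH:1][n:2](C)[n:5][c:8]1C(F)(F)F` is a ring of five atoms. To reach it, C8-C9 forms and N2-C1 forms, so the carbon with the trifluoromethyl group ends up next to the carbon with the sulfur substituent, and the methylated nitrogen is joined to the unsubstituted alkyne end. At the saddle point the reacting atoms N2, N5, C8, C9 and C1 make up a ring of five atoms.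

How high is the barrier of this single step, and from which starting point is it counted? A convention has to be fixed at this point: what follows is electronic energy at ωB97M-V/def2-TZVP on geometries from B3LYP-D3(BJ)/def2-SVP in the gas phase wherever nothing else is named, with each barrier counted from the separated molecules. Under that convention the cycloaddition shows a barrier in electronic energy above the separated molecules at ωB97M-V/def2-TZVP//B3LYP-D3(BJ)/def2-SVP in the gas phase that comes to 7.3 kcal/mol.

What does the same saddle point give when the two partners are first allowed to form a complex? With that complex as the zero, the calculation finds a barrier in electronic energy above the complex of the two partners at ωB97M-V/def2-TZVP//B3LYP-D3(BJ)/def2-SVP in the gas phase that comes to 11.0 kcal/mol. How far apart do the two zeros lie at the level of the geometries themselves? There, counted from the complex of the two partners the barrier in electronic energy at B3LYP-D3(BJ)/def2-SVP in the gas phase is 5.2 kcal/mol higher than counted from the separated molecules. One caution: in a basis of this size each partner borrows the other's basis functions once the two are close, which lowers the complex and the transition state by a few kcal/mol against the separated molecules (basis-set superposition).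

The remaining question concerns the level of theory, with the structures left untouched. Side by side, on the geometries optimised at B3LYP-D3(BJ)/def2-SVP, the saddle point's and those of the minima on both sides, the barrier in electronic energy above the separated molecules in the gas phase comes to 3.1 kcal/mol at B3LYP-D3(BJ)/def2-SVP, 6.2 kcal/mol at B3LYP-D3(BJ)/def2-TZVP, 9.1 kcal/mol at M06-2X/def2-TZVP, 9.7 kcal/mol at ωB97X-D/def2-TZVP and 7.3 kcal/mol at ωB97M-V/def2-TZVP. Each of the others can also be set against the geometry's own level. For the same functional, in electronic energy in the gas phase, the change from B3LYP-D3(BJ)/def2-SVP to B3LYP-D3(BJ)/def2-TZVP//B3LYP-D3(BJ)/def2-SVP raises the barrier, counted from the separated molecules, by 3.1 kcal/mol. With the next functional, in electronic energy in the gas phase, the change from B3LYP-D3(BJ)/def2-SVP to M06-2X/def2-TZVP//B3LYP-D3(BJ)/def2-SVP raises the barrier, counted from the separated molecules, by 6.0 kcal/mol. Finally, in electronic energy in the gas phase, the change from B3LYP-D3(BJ)/def2-SVP to ωB97X-D/def2-TZVP//B3LYP-D3(BJ)/def2-SVP raises the barrier, counted from the separated molecules, by 6.5 kcal/mol.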